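Put yourself in the forecaster's seat, with nothing in front of you but the drawn structures. Its first thought, on seeing them, was that the four reacting atoms would have to close a small ring in one move. The forecaster reasoned that such a four-membered array would be an awkward one to pass through, and that the barrier should therefore be large.

Let us look at what it was looking at. The reactant is `C=[C:8]([CH:5]=O)[C:2](=O)[OH:1]`. C8 carries three things: a terminal methylene group, the aldehyde carbon C5, and the acid carbon C2. The hydroxyl oxygen O1 sits on C2. The products are `C=[C:8]=[C:2]=O` and `O=[CH:5][OH:1]`. What has to happen? C5-O1 forms, C8-C5 breaks, C2-O1 breaks. The formyl group leaves carbon and ends up on oxygen, and the hydroxyl oxygen goes with it. The ring of reacting atoms is O1, C2, C8 and C5, four atoms in all.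

Did the forecaster see anything that would ease the passage? It thought that C5 should be open to attack by O1. It reasoned that the new carbon-oxygen bond could therefore start to form while the two old bonds were still giving way, and that this would take something off the cost. The forecaster judged that the help would be limited, and it guessed a barrier on that footing.

On the geometry, the forecaster pictured the new bond to oxygen as a long contact still on its way to a bond. It expected the old carbon-carbon bond to be stretched a good way beyond its resting length. With both changes thought to be around the middle of their course, the forecaster concluded that the transition state would be central.

Now to the calculation, geometry before energy. At the start, it gives C8-C5 at 1.48 Å at the reactant end of the path and C2-O1 at 1.33 Å. At the saddle point it gives C5-O1 at 1.58 Å and C8-C5 at 1.68 Å and C2-O1 at 2.10 Å at the transition state. Where does the new bond end up? The calculation gives C5-O1 at 1.34 Å at the product end of the path.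

How far has each bond come? You need one convention here: the charges are IAO charges and the bond orders are of Wiberg's kind, in the IAO basis, at B3LYP-D3(BJ)/def2-SVP. By that count, C2-O1 has made 79% of its change in bond order at the transition state. Next, C5-O1 has made 59% of its change in bond order, and C8-C5 has made 36% of its change in bond order. For the overall position, on average the three forming and breaking bonds stand at 58% of their change in bond order. As to the sequence of the two cleavages, along the path C8-C5 lags behind C2-O1. The calculation also gives a synchronicity of 0.81 at the transition state, and the path runs in one stage.

What about the charges on the two atoms that join? The calculation gives O1 with a charge of -0.45 e at the reactant end of the path and C5 with a charge of 0.25 e. At the saddle point it gives O1 with a charge of -0.56 e at the transition state and C5 with a charge of 0.33 e.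

Now the energy, and again a convention comes before the number: barriers are counted from the minimum at the reactant end of the path; unless something else is named they are given in electronic energy, in the gas phase, at M06-2X/def2-TZVP//B3LYP-D3(BJ)/def2-SVP. How high is the climb? The calculation gives a barrier of 76.2 kcal/mol in electronic energy above the minimum at the reactant end of the path at M06-2X/def2-TZVP//B3LYP-D3(BJ)/def2-SVP in the gas phase. For the whole step it gives a reaction energy of 43.2 kcal/mol in electronic energy between the minima at the two ends of the path at M06-2X/def2-TZVP//B3LYP-D3(BJ)/def2-SVP in the gas phase.

That leaves the four guesses, which you can now take one at a time. On the height of the climb: the blind forecast of 52.0 kcal/mol for the barrier in electronic energy above the minimum at the reactant end of the path at M06-2X/def2-TZVP//B3LYP-D3(BJ)/def2-SVP in the gas phase came out 24.2 kcal/mol too low. On the new bond to oxygen: the blind forecast of 1.85 Å for C5-O1 at the transition state came out 0.27 Å too long. On the carbon-carbon bond that is given up: the forecast of 2.05 Å for C8-C5 came out 0.37 Å too long. On the place of the saddle point along the path: the blind forecast that the transition state would be central holds: this is a central transition state.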